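`Fc1ccccc1[C:4]1=[CH:7][CH:2]=[CH:5][CH2:1][S:3]1`

S3-C1, S3-C4, C1-C5, C2-C7, C5-C2 and C7-C4 are the bonds to read off the two sides of `Fc1ccccc1[C:4]1=[CH:7][CH:2]=[CH:5][CH2:1][S:3]1>>Fc1ccccc1[C:4](/[CH:7]=[CH:2]\[CH:5]=[CH2:1])=[S:3]`. The step drawn here, read from left to right, is a six-electron ring opening of a 2H-thiopyran, in which the bond from sulfur to the saturated ring carbon breaks, to an open-chain thiocarbonyl compound with a cis middle double bond. The reactant is a six-membered ring of one sulfur atom and five carbon atoms, with two double bonds drawn in it. S3-C1 is a single bond from sulfur to the methylene carbon C1 and breaks in this step, which leaves an open chain with S3 at one end and C1 at the other. S3-C4 rises to a double bond, the thiocarbonyl group of the product, with C4 as its carbon. C7-C4 drops to a single bond, and C2-C7 rises to a double bond, the cis middle double bond of the chain. C5-C2 drops to a single bond, and C1-C5 rises to a double bond, with C1 as a methylene end. No new bond joins two atoms that were unconnected in the reactant. In the product, double and single bonds alternate along the chain from S3 to C1. At the reacting atoms, C4 bears an ortho-fluorophenyl group on both sides of the step, C1 bears two hydrogen atoms in the reactant and the product, and S3 bears no substituent. The geometries, the harmonic frequencies and the energies all come from one level, B3LYP-D3(BJ)/def2-SVP in the gas phase; for both reaction energies the reactant side's energy is taken off the product side's: a difference between the reactant and the product, each at its lowest located minimum; throughout this class one molecule becomes another. In electronic energy the reaction energy is 15.6 kcal/mol, with zero-point energy 14.6 kcal/mol: this step's correction comes to -1.0 kcal/mol. With the count of molecules unchanged no vibration is won from free motion or lost to it; each vibration holds zero-point energy even at absolute zero, and the correction comes from how stiff the vibrations are on either side. Whatever the class, over 14,077 computed steps in which one molecule becomes another, the largest with 26 non-hydrogen atoms, the correction has a median of 0.0 kcal/mol, and four in five lie between -0.9 kcal/mol and +1.8 kcal/mol; without a class to go by, the estimate is the electronic reaction energy itself, give or take 1.8 kcal/mol. Among 290 counted steps of this class the median correction is -1.0 kcal/mol; -1.2 kcal/mol to -0.8 kcal/mol holds four in five; this step lies inside that range. For a further step of the class: take 1.0 kcal/mol off its electronic reaction energy to obtain the one with zero-point energy; margin 0.2 kcal/mol (how far that range reaches from its median); a margin here is on the correction alone, not on the reaction energy's own accuracy. Here the rule by the count of molecules leaves 15.6 kcal/mol as it stands, and the calculation gives 14.6 kcal/mol: a gap of 1.0 kcal/mol, inside that rule's margin of 1.8 kcal/mol. The class's rule on this step: 15.6 kcal/mol less 1.0 kcal/mol gives 14.6 kcal/mol, which is the computed value to the tenth; here the class's rule comes nearer.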